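The forecaster could see the two drawn structures, the bonds that change, and the method to be used; it could see no geometry of the saddle point, no bond order and no energy. The reactant is `[H]/N=[C:5](/[OH:1])[C:7](C)=[C:2]=C`, and the product is `[H]/N=[C:5]1\[C:2](=C)[C:7]1(C)[OH:1]`. Read off the drawings, the reactant is an open chain. C5 carries the imine nitrogen and the hydroxyl oxygen O1, and it is bonded to C7. C7 bears a methyl group and is doubly bonded to C2, which is in turn doubly bonded to a terminal methylene carbon. In the product C5, C2 and C7 make up a three-membered ring, the hydroxyl group stands on C7 beside the methyl group, and both the imine and the methylene group are exocyclic. Two bonds form, C5-C2 and C7-O1, and one breaks, C5-O1. C7-C2 drops to a single bond.

From these drawings the forecaster reasoned toward four quantities. It pictured the hydroxyl group shifting from C5 to its neighbour C7 while the ring closes, with the oxygen bridging both carbons at the transition state. The forecaster thought that the nitrogen lone pair could support positive character at C5 as the oxygen departs, and that the methyl group would do the same for C7 as it receives the oxygen. Against these aids the forecaster judged that a small ring with two exocyclic double bonds would be a costly product, and that migration and ring closure in one tight arrangement would be demanding. It therefore expected a barrier above that of a simple pericyclic closure. The forecaster also expected the product to be higher in energy than the reactant, and it inferred from this that the transition state would be late, with the ring largely formed and the bond from C5 to the oxygen largely broken. For C5-C2 it expected a length beyond a normal ring bond but within bonding range. For C5-O1 it expected a stretch to roughly the same distance.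

The energies are electronic energies at B3LYP-D3/TZVP in the gas phase, each side as the set optimised it: the energies and the saddle point come from the RGD1 data set, which assigned the saddle point to this reaction with a trained classifier and reports no path followed from it at a DFT level. Ours are the bond orders (Wiberg, IAO basis) and the IAO charges, at B3LYP-D3(BJ)/def2-SVP on the set's geometries.

The geometry comes before the energies. The four reacting atoms C5, O1, C7 and C2 form a ring of four atoms at the saddle point. For the ring-closing contact the optimised saddle point has C5-C2 at 2.22 Å at the transition state. The forecast of 1.90 Å for C5-C2 was 0.32 Å too short. The bond between the imine carbon and the oxygen appears there as C5-O1 at 2.28 Å. On that distance, the forecast of 1.90 Å for C5-O1 was 0.38 Å too short. The oxygen's other contact is what remains of the geometry: C7-O1 at the transition state, 1.81 Å, is shorter than C5-O1, 2.28 Å.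

Bond orders say how much of each change is present in this one picture. For the two bonds at C5, C5-O1 has made 89% of its change in bond order at the transition state, and C5-C2 has made 14% of its change in bond order. For the new bond to oxygen, C7-O1 has made 45% of its change in bond order. The allene bond inside the ring shows a C7-C2 bond order of 1.33. On average the three forming and breaking bonds stand at 49% of their change in bond order. As to where that places the saddle point between the two sides, the blind forecast that the transition state would be late does not hold: the transition state is central.

The energies remain. Between reactant and product the calculation gives a 35.6 kcal/mol reaction energy. For the back reaction there is a reverse barrier above the product that comes to 56.8 kcal/mol. In the forward direction the saddle point corresponds to a barrier of 92.4 kcal/mol above the reactant. The blind forecast of 58.0 kcal/mol for the barrier was 34.4 kcal/mol too low.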